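The forecaster saw only the drawn structures, the bonds that change and the questions put to it; it saw no geometry, no energy and no bond order. The reactants are the ketone `C=C(C)[C:6](C)=[O:9]` and the amide `O=[CH:3][NH2:8]`, and the products are the alcohol `C=C(C)[CH:6](C)[OH:9]` and `O=[C:3]=[NH:8]`. Read off the drawings, C6-H3 forms and O9-H8 forms, while C3-H3 breaks and N8-H8 breaks. In the ketone C6 carries a methyl group and a propenyl group whose double bond stands next to the carbonyl group. At the transition state the reacting atoms C3, H3, C6, O9, H8 and N8 form a ring of six atoms.

The forecaster pictured H3 as a hydride handed from C3 to C6 and H8 as a proton handed from N8 to O9. It reasoned that both carbon groups on C6 release electrons, so that the carbonyl carbon should be a reluctant taker of hydride. The forecaster argued that conjugation with the alkene would be partly given up when C6 becomes tetrahedral. The forecaster judged the formyl hydrogen a fair hydride donor, since it thought the nitrogen lone pair to be shared with the amide carbonyl group. It reasoned that a ring with two bridging hydrogens should demand much reorganisation, so a high barrier was expected. The forecaster thought that turning the amide into its product costs energy, so that the two sides should lie close in energy. The forecaster concluded from this that the transition state should be central. The hydride between the two carbons was expected to stand about in the middle, with C6-H3 stretched accordingly. The proton was expected to be somewhat more advanced toward the oxygen, which the forecaster pictured as a basic developing alkoxide.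

The RGD1 data set gives the saddle point and the energies: electronic energies at B3LYP-D3/TZVP in the gas phase, each side as the set optimised it, each molecule on its own. Ours, on the set's geometries, are the bond orders (Wiberg, IAO basis) and the IAO charges, at B3LYP-D3(BJ)/def2-SVP. The set assigned the saddle point to this reaction with a trained classifier, and it reports no path followed from it at a DFT level.

The geometry of the ring comes before the energies. On the carbon side, the optimised saddle point has C6-H3 at 1.35 Å at the transition state and C3-H3 at 1.35 Å. For the new bond to carbon, the forecast of 1.40 Å for C6-H3 was 0.05 Å too long, which counts as a hit. The other hydrogen sits between the two heteroatoms, where the structure shows O9-H8 at 1.16 Å and N8-H8 at 1.32 Å. The forecast of 1.25 Å for O9-H8 was 0.09 Å too long, which counts as a hit.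

The bond orders describe the same picture in another measure. For the two forming bonds, the bond order of C6-H3 at the transition state, 0.46, and that of O9-H8, 0.47, are about the same. For the two breaking bonds, the bond order of C3-H3 at the transition state, 0.43, and that of N8-H8, 0.42, are about the same. The two bonds that stay in place between the reacting atoms appear as N8-C3 with a bond order of 1.58 at the transition state and C6-O9 with a bond order of 1.23. Expressed as shares of each bond's change, C6-H3 stands at 50% of its change in bond order, and O9-H8 stands at 54% of its change in bond order. Over the whole ring, on average the four forming and breaking bonds stand at 52% of their change in bond order. As to where the saddle point stands between the two sides: the blind forecast that the transition state would be central holds: the saddle point is central.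

The energies remain. Between reactants and products the data set has an 8.5 kcal/mol reaction energy. At this level, for the separate molecules, the reaction is more uphill than the forecast of two sides close in energy suggested. For the back reaction there is a 30.5 kcal/mol reverse barrier above the separate products. In the forward direction the calculation finds a 39.0 kcal/mol barrier above the separate reactants. Against that number, the blind forecast of 38.0 kcal/mol for the barrier was 1.0 kcal/mol too low, which counts as a hit.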